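Start with the groups you can read straight off the drawing: `CCCc1ccccc1-[c:9]1[n:6][n:3][n:8](C)[n:2]1>>CCCc1ccccc1[C:9]#[N+:2][N-:8]C.[N:6]#[N:3]`. The step drawn here, read from left to right, is a loss of dinitrogen from a 2,5-disubstituted tetrazole to a nitrile imine. What sits on the ring of the reactant, `CCCc1ccccc1-[c:9]1[n:6][n:3][n:8](C)[n:2]1`? Take the ring itself: it has five atoms, one carbon and four nitrogens, running C9, N6, N3, N8, N2 and back to C9. C9 carries a benzene ring through a single bond, and that benzene ring has a propyl chain on the carbon next door to the point of attachment. N8 carries a methyl group. N6, N3 and N2 carry no substituent at all. The two substituted ring atoms stand apart, with N2 between them on one side and N6 and N3 on the other.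

Which bonds have to change? Two ring bonds break: C9-N6 and N8-N3. Those two cuts divide the ring into two fragments. One fragment is N6 and N3, joined to each other and to nothing else: that is `[N:6]#[N:3]`, with N3-N6 drawn as a triple bond. The other fragment holds C9, N2 and N8 as an open chain, and it is `CCCc1ccccc1[C:9]#[N+:2][N-:8]C`. What is new in it? C9-N2 is drawn as a triple bond, with C9 still bearing the benzene ring and its propyl chain. N2 now bears a formal positive charge, and N8, which keeps its methyl group, bears a formal negative charge.

Both barriers are electronic energies in the gas phase, counted from the reactant at its lowest located minimum, on geometries from B3LYP-D3(BJ)/def2-SVP. This step's barrier reads 48.6 kcal/mol at M06-2X/def2-TZVP and 49.7 kcal/mol at ωB97M-V/def2-TZVP, a move by +1.1 kcal/mol. In its class, 171 steps computed alike, the same change comes to +1.3 kcal/mol in the median and to between +0.7 kcal/mol and +1.8 kcal/mol in eight of ten: this step lies inside that span. For a next step of this class computed alike: add the class's median to the barrier at M06-2X/def2-TZVP and allow for 0.6 kcal/mol: in eight of ten or more of these steps the sum lay that near the barrier at ωB97M-V/def2-TZVP. For this step too the sum came within the allowance: 49.9 kcal/mol, 0.2 kcal/mol from its barrier at ωB97M-V/def2-TZVP; taken as it is, the barrier at M06-2X/def2-TZVP misses that at ωB97M-V/def2-TZVP by 1.1 kcal/mol; this step is itself among the 171 steps counted.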